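The forecaster could see the structures, the bonds that change, the level, the medium and what was asked. It could not see a single number from the calculation.

The step as drawn: `CS(=O)(=O)[N:2]=[N+:8]=[N-:1].CN(C)C(=O)[C:6]#[CH:3]>>CN(C)C(=O)[c:6]1[n:2](S(C)(=O)=O)[n:8][n:1][cH:3]1`. The step drawn here, read from left to right, is a 1,3-dipolar cycloaddition of an azide to an alkyne. Partner A is `CS(=O)(=O)[N:2]=[N+:8]=[N-:1]`, which bears N1, N2 and N8, and partner B is `[CH:3]#[C:6]C(=O)N(C)C`, which bears C3 and C6.

Reading the drawing: N2 carries the sulfonyl group and is joined to N8, the central atom of the azide, which has the formal positive charge. N1 is the terminal atom and has the formal negative charge. In the alkyne, C3 bears the hydrogen and C6 bears the dimethylamide group. Two bonds form, N2-C6 and N1-C3. The product ring holds five atoms, three nitrogens and two carbons. In that ring the sulfonyl group stays on N2, and the dimethylamide group stays on C6, so those two substituents end up on neighbouring ring atoms.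

The forecaster reasoned that the sulfonyl group would make this azide electron poor, but it mistook N1 for the nucleophilic end and N2 for the electrophilic end, when in an azide the substituted nitrogen, here N2, is the nucleophilic end and the terminal nitrogen is the electrophilic one. It reasoned that the amide carbonyl would make C3 the electrophilic position and leave C6 the more nucleophilic one. The forecaster concluded that N1 and C3 would be the natural first contact, and it expected N2-C6 to trail. The forecaster judged that both partners would be electron poor, so that the orbital match would not be ideal. It reasoned that this mismatch would push the barrier up. For the geometry, it expected N1-C3 to be the shorter forming bond at the transition state, and it expected N2-C6 to be the longer one. The forecaster pictured a transition state that would be central between reactants and product, with the dipole already bent and the triple bond starting to distort.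

Now for the calculation. The path has a single stage. At the saddle point the optimised structure has a single imaginary frequency of 422i cm-1.

Geometry goes first in these notes. The structure there has N2-C6 measuring 2.22 Å at the transition state. On this distance, the forecast of 2.35 Å for N2-C6 is 0.13 Å longer than the calculated value and counts as a hit. The other forming bond comes in with N1-C3 measuring 2.08 Å. The forecast of 2.05 Å for N1-C3 is 0.03 Å shorter than the calculated value and counts as a hit.

Energy is the next question, and the level is ωB97M-V/def2-TZVP//B3LYP-D3(BJ)/def2-SVP in the gas phase, the energies are given in enthalpy and a barrier is counted from the separated molecules, unless something else is named. The barrier in enthalpy above the separated molecules in the gas phase, always with the saddle point and the minima on both sides as optimised at B3LYP-D3(BJ)/def2-SVP, comes to 6.3 kcal/mol at B3LYP-D3(BJ)/def2-SVP, 5.9 kcal/mol at B3LYP-D3(BJ)/6-31G(d), 12.0 kcal/mol at PBE0-D3(BJ)/def2-TZVP, 11.8 kcal/mol at ωB97X-D/def2-SVP and 14.9 kcal/mol at ωB97M-V/def2-TZVP. The blind forecast of 24.0 kcal/mol for the barrier in enthalpy above the separated molecules at ωB97M-V/def2-TZVP//B3LYP-D3(BJ)/def2-SVP in the gas phase lies 9.1 kcal/mol over the calculated value. For the whole step the calculation has a reaction energy of -64.1 kcal/mol between the separate, relaxed molecules of the two sides, in enthalpy at ωB97M-V/def2-TZVP//B3LYP-D3(BJ)/def2-SVP in the gas phase.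

Next, the cost of distorting each partner into its saddle-point shape: the electronic distortion energy of partner B at B3LYP-D3(BJ)/def2-SVP in the gas phase, 7.6 kcal/mol, is smaller than that of partner A, 23.8 kcal/mol. Against that stands an electronic interaction energy of -25.8 kcal/mol between the two distorted partners at the transition state at B3LYP-D3(BJ)/def2-SVP in the gas phase.

How far have the bonds come at the saddle point? For that question, the bond orders are of Wiberg's kind, in the IAO basis and the charges are IAO charges, at B3LYP-D3(BJ)/def2-SVP. The two forming bonds appear as N2-C6 with a bond order of 0.25 at the transition state and N1-C3 with a bond order of 0.36. In the old framework of the two partners the computed structure has N8-N1 with a bond order of 2.12 and C6-C3 with a bond order of 2.48. Put as progress, N2-C6 stands at 20% of its change in bond order, and N1-C3 stands at 27% of its change in bond order. The two forming bonds have made 24% of their change in bond order on average, with a synchronicity of 0.86 at the transition state. The blind forecast that the transition state would be central does not hold: this is an early transition state.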